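Notes to self, for when I come back to this pair. The partners are `N#CC[C:4]#[N+:9][S-:8]` and `C[CH:2]=[O:7]`, and everything below starts from these two molecules. The dipole has two ends: carbon C4, which carries the cyanomethyl group, and sulfur S8, with N9 between them. The aldehyde has two ends as well: carbon C2, which carries the methyl group, and oxygen O7. Each product as drawn is a five-membered ring. On either path two new bonds form, each joining one end of the dipole to one end of the aldehyde. C4-N9 is drawn triple in the dipole and double in both products. C2-O7 is drawn double in the aldehyde and single in both products. The cyano group on the side chain stays as it is in both drawings.

The fork lies only in which end meets which. One pairing is `N#CC[C:4]#[N+:9][S-:8].C[CH:2]=[O:7]>>C[C@H:2]1[S:8][N:9]=[C:4](CC#N)[O:7]1`, the carbon to dipole sulfur path. Here C4-O7 and S8-C2 are the bonds that form. The ring in `C[C@@H:2]1[O:7][C:4](CC#N)=[N:9][S:8]1` runs C2, O7, C4, N9, S8, with C2 sitting between oxygen and sulfur.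

Now swap the pairing.

The carbon to dipole carbon path: this way round is one of two ways in which these two partners could add; calculation alone does not settle which way such partners take in an experiment.

Drawn out, this is `N#CC[C:4]#[N+:9][S-:8].C[CH:2]=[O:7]>>C[C@H:2]1[C:4](CC#N)=[N:9][S:8][O:7]1`. Here C4-C2 and S8-O7 are the bonds that form. The ring in `C[C@@H:2]1[O:7][S:8][N:9]=[C:4]1CC#N` runs C2, C4, N9, S8, O7, with oxygen and sulfur now joined to each other.

Open questions, then. What lengths do the new bonds have at each saddle point? How high does each barrier come out from the shared zero? What differs in the charges at the two saddle points?

Lengths go first. Taking the sulfur pairing, the optimised structure has lengths of 1.96 Å for C4-O7 and 2.60 Å for S8-C2 at the transition state of the carbon to dipole sulfur path. Turning to the swapped pairing, the optimised structure has lengths of 2.00 Å for C4-C2 and 2.47 Å for S8-O7 at the transition state of the carbon to dipole carbon path. On where each saddle point sits along its way, the transition state is early in both paths.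

Now energies: unless something else is named, an energy here is an electronic energy at ωB97M-V/def2-TZVP on geometries from B3LYP-D3(BJ)/def2-SVP in the gas phase, and a barrier is counted from the separated molecules. Setting the two barriers side by side, from the carbon to dipole sulfur path to the carbon to dipole carbon path the barrier in electronic energy above the separated molecules at ωB97M-V/def2-TZVP//B3LYP-D3(BJ)/def2-SVP in the gas phase goes up by 14.4 kcal/mol, from 1.9 kcal/mol to 16.3 kcal/mol. The carbon to dipole sulfur path is favoured over the carbon to dipole carbon path, of the paths computed. For the same two saddle points, the barrier in electronic energy above the separated molecules at B3LYP-D3(BJ)/def2-SVP in the gas phase on the carbon to dipole carbon path, 11.9 kcal/mol, is higher than that on the carbon to dipole sulfur path, -0.2 kcal/mol. Looking at the two product sides, the reaction energy in electronic energy between the separate, relaxed molecules of the two sides at ωB97M-V/def2-TZVP//B3LYP-D3(BJ)/def2-SVP in the gas phase on the carbon to dipole carbon path, -32.8 kcal/mol, is higher than that on the carbon to dipole sulfur path, -47.5 kcal/mol.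

Next comes what sets the two saddle points apart, and for that I need charges: by bond order is meant the Wiberg bond order in the IAO basis, by charge the IAO charge, at B3LYP-D3(BJ)/def2-SVP. C4 gets a new bond on both paths, to O7 on one and to C2 on the other. What charge does it carry at each saddle point? The charge on C4 at the transition state of the carbon to dipole carbon path, 0.09 e, is more negative than that at the transition state of the carbon to dipole sulfur path, 0.23 e. S8 also swaps its partner, with C2 on one path and O7 on the other. And its charge? The charge on S8 at the transition state of the carbon to dipole carbon path, 0.26 e, is more positive than that at the transition state of the carbon to dipole sulfur path, -0.01 e. The aldehyde's oxygen end carries -0.44 e on O7 at the transition state of the carbon to dipole sulfur path, next to -0.44 e on O7 at the transition state of the carbon to dipole carbon path. Its carbon end carries 0.20 e on C2 at the transition state of the carbon to dipole sulfur path, next to 0.17 e on C2 at the transition state of the carbon to dipole carbon path.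

Does the charge on C4 at the transition state go along with the barrier in this pair?

In this pair the lower barrier in electronic energy above the separated molecules at ωB97M-V/def2-TZVP//B3LYP-D3(BJ)/def2-SVP in the gas phase goes with the more positive charge on C4 at the transition state.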